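`O=[C:8]=[C:1](Cl)Cl.CC[C:2]#[C:7]Cl`

Bonds to make: C1-C2 and C8-C7, in `O=[C:8]=[C:1](Cl)Cl.CC[C:2]#[C:7]Cl>>CC[C:2]1=[C:7](Cl)[C:8](=O)[C:1]1(Cl)Cl`. None is drawn as breaking, but C1-C8 drops to a single bond, and C7-C2 goes from triple to double. The product has a four-membered ring. As drawn, from left to right, this step is a [2+2] cycloaddition of a ketene with an alkyne to a cyclobutenone. Partner A is `O=[C:8]=[C:1](Cl)Cl`, which bears C1 and C8, and partner B is `CC[C:2]#[C:7]Cl`, which bears C2 and C7.

Now the substituents. C8 is bonded to the oxygen and to C1, and C1 holds two chlorines. Across from them, C7 carries one chlorine and C2 carries the ethyl group. Each partner brings two neighbouring carbons, so C8 has to meet C7 while C1 has to meet C2. Open questions: which partner gives electrons, do the two new bonds grow in step, where on the path is the saddle point, and how high is the climb?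

Electrons come up in the orbital energies of the two partners: the gap from the HOMO of partner B to the LUMO of partner A at B3LYP-D3(BJ)/def2-SVP, 4.4 eV, is smaller than the gap from the HOMO of partner A to the LUMO of partner B at B3LYP-D3(BJ)/def2-SVP, 7.5 eV. Bond orders are Wiberg bond orders in the IAO basis and charges are IAO charges, at B3LYP-D3(BJ)/def2-SVP. Following the charge, partner B has given up 0.27 e of charge at the transition state.

Next, the geometry of the saddle point, which has C1-C2 at 2.85 Å and C8-C7 at 1.86 Å at the transition state. How far has each new bond come? The same structure has C8-C7 with a bond order of 0.42 and C1-C2 with a bond order of 0.08. Along the path C8-C7 changes before C1-C2. What does the whole path look like? The path runs in two stages through a single transition state, with no minimum between them. Averaging over the new bonds, the two forming bonds have made 25% of their change in bond order on average at the transition state, and the saddle point is early.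

Then the energy. Unless something else is named, barriers are counted from the complex of the two partners and given in enthalpy, in the gas phase, at ωB97M-V/def2-TZVP//B3LYP-D3(BJ)/def2-SVP. The calculation gives a barrier that comes to 17.8 kcal/mol in enthalpy above the complex of the two partners at ωB97M-V/def2-TZVP//B3LYP-D3(BJ)/def2-SVP in the gas phase. And where does the step end? The computed end point comes with a reaction energy of -58.1 kcal/mol in enthalpy between the minima at the two ends of the path at ωB97M-V/def2-TZVP//B3LYP-D3(BJ)/def2-SVP in the gas phase.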